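Start with the ring of atoms in which the bonds change, and read it off the drawn step `Cl[C:2]1=[CH:6]C[CH:4]=[CH:7]1.FC[CH:5]=[O:8]>>FC[C@H:5]1[C@H:6]2C[C@H:4]([CH:7]=[C:2]2Cl)[O:8]1`: at the saddle point six atoms make it up, running C5, C6, C2, C7, C4, O8 and back to C5. The transition state on this path is exo.

On the left stands the diene `Cl[C:2]1=[CH:6]C[CH:4]=[CH:7]1`, a five-membered ring with chlorine on C2 and a methylene carbon between C6 and C4. Its two double bonds are C6-C2 and C7-C4, and C2-C7 links them. Beside it stands the aldehyde `[O:8]=[CH:5]CF`, with a fluoromethyl group on C5 of its C5-O8 double bond. Now read across to `FC[C@@H:5]1[O:8][C@H:4]2[CH:7]=[C:2](Cl)[C@@H:6]1C2`. The new bond C6-C5 forms, and the new bond C4-O8 forms. C5-O8 drops to a single bond, C6-C2 drops to a single bond and C7-C4 drops to a single bond, while C2-C7 rises to a double bond. Chlorine stays on C2, now at one end of that double bond. The step drawn here, read from left to right, is a hetero-Diels-Alder reaction of a diene with a heterodienophile.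

The saddle point and the minima on both sides were optimised at B3LYP-D3(BJ)/def2-SVP in the gas phase, and every other level here is a single point on those structures. Anyone who picks up a barrier from a paper has two questions open. How high is the barrier at this saddle point? And how far does that number differ from level to level? The setting, unless another is named: electronic energy, B3LYP-D3(BJ)/def2-SVP, the gas phase, with a barrier measured from the separated molecules.

Two other levels are on hand, and the shifts come ahead of the barriers. Set against B3LYP-D3(BJ)/def2-SVP, M06-2X/6-31G(d)//B3LYP-D3(BJ)/def2-SVP raises the barrier, counted from the separated molecules, by 1.9 kcal/mol; both barriers are in electronic energy in the gas phase. The second single point has another functional and another basis set again. Set against B3LYP-D3(BJ)/def2-SVP, ωB97X-D/6-311+G(d,p)//B3LYP-D3(BJ)/def2-SVP raises the barrier, counted from the separated molecules, by 5.3 kcal/mol; both barriers are in electronic energy in the gas phase.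

What, then, are the barriers themselves, in the same order of levels? One set of structures, the saddle point and the minima on both sides as optimised at B3LYP-D3(BJ)/def2-SVP, gives a barrier in electronic energy above the separated molecules in the gas phase of 12.2 kcal/mol at B3LYP-D3(BJ)/def2-SVP, 14.1 kcal/mol at M06-2X/6-31G(d) and 17.5 kcal/mol at ωB97X-D/6-311+G(d,p).

The last question for a chemist is what the step delivers: where does the product lie against the starting molecules? The calculation finds a reaction energy of -14.1 kcal/mol at B3LYP-D3(BJ)/def2-SVP in the gas phase, in electronic energy, between the separate, relaxed molecules of the two sides. For the first single point the figure is a reaction energy of -20.5 kcal/mol at M06-2X/6-31G(d)//B3LYP-D3(BJ)/def2-SVP in the gas phase, in electronic energy, between the separate, relaxed molecules of the two sides. The second single point closes the list with a reaction energy of -12.9 kcal/mol at ωB97X-D/6-311+G(d,p)//B3LYP-D3(BJ)/def2-SVP in the gas phase, in electronic energy, between the separate, relaxed molecules of the two sides.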